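The step `c1ccc([C:9]([CH:4]=[CH2:2])=[CH2:1])cc1.N#C[C:6]#[CH:5]>>N#C[C:6]1=[CH:5][CH2:1][C:9](c2ccccc2)=[CH:4][CH2:2]1` has to make two bonds, C2-C6 and C1-C5, and no bond breaks outright. In the drawing, C4-C9 rises to a double bond, C2-C4 drops to a single bond, C9-C1 drops to a single bond, and C6-C5 drops from a triple to a double bond. The step drawn here, read from left to right, is a Diels-Alder reaction with an alkyne as the dienophile. C1 and C2 are the two methylene ends of the four-carbon unit, and C9 bears the phenyl group. C6 bears the cyano group, while C5 carries a hydrogen. The product holds a ring of six carbons, running C6, C5, C1, C9, C4, C2.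

The saddle point and the minima on both sides of it were optimised at B3LYP-D3(BJ)/def2-SVP, and each further level is a single point on those structures. At the saddle point the reacting atoms form a ring of six atoms. Two questions stand open. How high is the barrier to that saddle point? And how far does the number differ from one level to another, for the barrier and for the reaction energy?

What follows is electronic energy at B3LYP-D3(BJ)/def2-SVP in the gas phase, with each barrier counted from the separated molecules, wherever nothing else is named. For the passage through this saddle point, the calculation gives a 10.9 kcal/mol barrier at B3LYP-D3(BJ)/def2-SVP in the gas phase, in electronic energy, above the separated molecules. From the two starting molecules to the ring, it has a reaction energy of -70.2 kcal/mol at B3LYP-D3(BJ)/def2-SVP in the gas phase, in electronic energy, between the separate, relaxed molecules of the two sides.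

Now the single points, one level at a time. The first of them yields a 16.4 kcal/mol barrier at B3LYP/6-31G(d)//B3LYP-D3(BJ)/def2-SVP in the gas phase, in electronic energy, above the separated molecules. Across the step it has a reaction energy of -65.0 kcal/mol at B3LYP/6-31G(d)//B3LYP-D3(BJ)/def2-SVP in the gas phase, in electronic energy, between the separate, relaxed molecules of the two sides. In electronic energy in the gas phase, the change from B3LYP-D3(BJ)/def2-SVP to B3LYP/6-31G(d)//B3LYP-D3(BJ)/def2-SVP raises the barrier, counted from the separated molecules, by 5.5 kcal/mol.

The second single point yields a 9.4 kcal/mol barrier at PBE0-D3(BJ)/def2-SVP//B3LYP-D3(BJ)/def2-SVP in the gas phase, in electronic energy, above the separated molecules. Across the step it has a reaction energy of -81.0 kcal/mol at PBE0-D3(BJ)/def2-SVP//B3LYP-D3(BJ)/def2-SVP in the gas phase, in electronic energy, between the separate, relaxed molecules of the two sides. In electronic energy in the gas phase, the change from B3LYP-D3(BJ)/def2-SVP to PBE0-D3(BJ)/def2-SVP//B3LYP-D3(BJ)/def2-SVP lowers the barrier, counted from the separated molecules, by 1.5 kcal/mol.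

In the third single point the calculation arrives at a 16.8 kcal/mol barrier at M06-2X/6-311+G(d,p)//B3LYP-D3(BJ)/def2-SVP in the gas phase, in electronic energy, above the separated molecules. Across the step it has a reaction energy of -67.5 kcal/mol at M06-2X/6-311+G(d,p)//B3LYP-D3(BJ)/def2-SVP in the gas phase, in electronic energy, between the separate, relaxed molecules of the two sides. In electronic energy in the gas phase, the change from B3LYP-D3(BJ)/def2-SVP to M06-2X/6-311+G(d,p)//B3LYP-D3(BJ)/def2-SVP raises the barrier, counted from the separated molecules, by 5.9 kcal/mol.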